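Looking at `CC(=O)O[C:1]1=[CH:6][C@:3](C)([C:4](C)=O)[CH:7]=[CH:9]1>>CC(=O)O[C:1]1=[CH:9][CH:7]=[C:3](C)[C@H:6]1[C:4](C)=O`, what has to happen to the bonds, and what barrier does this step have?

The bonds to be made and broken are these: C4-C6 forms and C4-C3 breaks. The step drawn here, read from left to right, is a [1,5]-sigmatropic shift of an acyl group around a cyclopentadiene ring.

C4 is the carbonyl carbon of the acetyl group, and it bears a methyl group and its carbonyl oxygen on both sides of the arrow. Now read round the five-membered ring of the reactant, `CC(=O)O[C:1]1=[CH:6][C@:3](C)([C:4](C)=O)[CH:7]=[CH:9]1`: C1, C6, C3, C7, C9, and back to C1. C1 bears the acetoxy group, joined through its ester oxygen, and holds a double bond to C6. C7 and C9 share the other ring double bond. C6, C7 and C9 each carry one hydrogen. C3 is the saturated ring carbon: it bears a methyl group and the acetyl group, carries no hydrogen, and is a stereocentre as drawn. C3 and C6 are ring neighbours, so the acetyl group ends up on the ring carbon next to the one that bears it in the reactant.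

Four ring bonds change their order in the same step. C3-C7 rises to a double bond, and C1-C9 rises to a double bond. C6-C1 drops to a single bond, and C9-C7 drops to a single bond. The ring keeps its five atoms, and C1 bears the acetoxy group on both sides of the arrow.

In the product, `CC(=O)O[C:1]1=[CH:9][CH:7]=[C:3](C)[C@H:6]1[C:4](C)=O`, the saturated ring carbon and stereocentre is C6, which bears its hydrogen and the acetyl group, while C3 bears its methyl group on the new double bond to C7.

Both barriers count from the reactant at its lowest located minimum, at B3LYP-D3(BJ)/def2-SVP in the gas phase, with geometries and harmonic frequencies of that level; in this class one molecule passes through the saddle point. Zero-point energy is what a molecule's vibrations keep at absolute zero; a barrier takes in its change from starting point to saddle point. This reaction's barrier: 26.1 kcal/mol in electronic energy, 24.8 kcal/mol with zero-point energy; the correction is -1.3 kcal/mol. 145 reactions counted for the class: a median correction of -1.0 kcal/mol, four in five between -1.5 kcal/mol and -0.8 kcal/mol. Among these reactions a correction of -1.0 kcal/mol brought the electronic barrier to the one with zero-point energy, within a margin of 0.5 kcal/mol, in at least four cases in five. Here: 25.1 kcal/mol with the median correction, 24.8 kcal/mol by the calculation: 0.3 kcal/mol apart, inside the margin.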